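`Fc1cc(F)cc([CH2:6][OH:3])c1.C/[CH:2]=[N:7]/C>>Fc1cc(F)cc([CH:6]=[O:3])c1.C[CH2:2][NH:7]C`

`FC(F)[CH2:6][OH:3].C/[CH:2]=[N:7]/C>>FC(F)[CH:6]=[O:3].C[CH2:2][NH:7]C`

The two reactions shown share their class: either one, taken from left to right as drawn, is an uncatalysed transfer of two hydrogens from an alcohol to an imine.

The single change between the two structures is the group on C6: the 3,5-difluorophenyl member carries a 3,5-difluorophenyl ring there, the difluoromethyl member a difluoromethyl group. The left-hand side of each reaction holds two molecules, an alcohol and an imine. In the alcohol, C6 bears O3, H6 and the varied group, and O3 bears H3; in the imine, which is the same in both members, C2 is doubly bonded to N7. The right-hand side holds an aldehyde and a secondary amine, and the amine is again the same in both members. For both reactions, the right-hand side has two bonds that the left-hand side lacks: H6-C2 forms and H3-N7 forms. Two bonds are gone: H6-C6 breaks and O3-H3 breaks. C6-O3 rises to a double bond, and C2-N7 drops to a single bond. The varied group is bonded to C6 on both sides, so it sits directly on an atom whose bonds change. Its fluorine atoms stand on the carbon next to C6 in the difluoromethyl member, and on ring carbons further off in the 3,5-difluorophenyl member.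

A reaction energy is, for both members, the difference between the separate, relaxed molecules of the two sides, left-hand side subtracted from right-hand side; the four reaction energies are electronic energies, computed for the gas phase; reaction energies are ranked with their signs, the more negative being the lower, and not ranked at 1.0 kcal/mol or less apart; structures are not part of the comparison: reactants and products are those optimised at B3LYP-D3(BJ)/def2-SVP for both levels. For the reaction energy at M06-2X/def2-TZVP the calculation returns -3.6 kcal/mol for the 3,5-difluorophenyl member and 6.6 kcal/mol for the difluoromethyl member: a difference of 10.2 kcal/mol, and the 3,5-difluorophenyl member lies lower. The 3,5-difluorophenyl member has a reaction energy of -4.7 kcal/mol at ωB97M-V/def2-TZVP, the difluoromethyl member one of 5.1 kcal/mol: a difference of 9.8 kcal/mol, and the 3,5-difluorophenyl member lies lower. On paper, the difluoromethyl member's reaction forwards and the 3,5-difluorophenyl member's backwards add up to an exchange, whose energy is the difluoromethyl member's reaction energy less the 3,5-difluorophenyl member's. The 3,5-difluorophenyl member's reaction energy shifts by -1.1 kcal/mol between M06-2X/def2-TZVP and ωB97M-V/def2-TZVP; the difluoromethyl member's shifts by -1.5 kcal/mol; the difference reads +10.2 kcal/mol at M06-2X/def2-TZVP and +9.8 kcal/mol at ωB97M-V/def2-TZVP and so changes by 0.4 kcal/mol. For this class the count runs over 166 pairs, which draw on 154 reactions: by size, reaction energies shift by 1.2 kcal/mol in the median and differences change by 0.2 kcal/mol; eight in ten differences change by no more than 0.3 kcal/mol; a lower member is named at M06-2X/def2-TZVP in 117 pairs; at ωB97M-V/def2-TZVP that member stays lower in 114, gives way in none, and the call is too close in 3; this pair is part of that count. If the pair is a new one of this class, the difference at M06-2X/def2-TZVP is kept as the estimate at ωB97M-V/def2-TZVP, with 0.3 kcal/mol either way covering eight cases out of ten; of the 117 ranked pairs the ranking survives in 114; for a single reaction energy the median shift is 1.2 kcal/mol, two times the difference's 0.2 kcal/mol or more; the accuracy of either level is not what these counts test. This pair's own difference changes by 0.4 kcal/mol between the two settings, outside the rule's 0.3 kcal/mol; the ranking is the same both times: the 3,5-difluorophenyl member lies lower at M06-2X/def2-TZVP and at ωB97M-V/def2-TZVP.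

How often such an estimate holds was counted on some computed cases of the class; for further cases it may hold less often.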